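In `CC(=O)O/[CH:3]=[CH:4]/[CH:9]=[CH2:7].O=C[C:8](F)=[CH2:1]>>CC(=O)O[C@H:3]1[CH:4]=[CH:9][CH2:7][C@:8](F)(C=O)[CH2:1]1` two bonds have to be made, C7-C8 and C3-C1. No bond is drawn as breaking outright; C7-C9, C4-C3 and C8-C1 each drop to a single bond, and C9-C4 rises to a double bond. C7 joins C8 and C3 joins C1, so a six-membered ring closes, with the acetyloxy group on C3 and both the fluorine and the formyl group on C8. As drawn, from left to right, this step is a Diels-Alder reaction.

What shape does the transition state have? Its reacting atoms form a ring of six atoms. It is exo, with the formyl group as the reference, and s-cis, the oxygen of the carbonyl group on C8 standing on the same side of its bond to C8 as the double bond C8-C1.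

How high is the climb to this saddle point? The count needs a convention first: energies are given in electronic energy at ωB97M-V/def2-TZVP//B3LYP-D3(BJ)/def2-SVP in the gas phase and a barrier is counted from the separated molecules, unless something else is named. The calculation gives a barrier of 16.9 kcal/mol at ωB97M-V/def2-TZVP//B3LYP-D3(BJ)/def2-SVP in the gas phase, in electronic energy, above the separated molecules.

From where else can the count begin? The two partners, `C=C/C=C/OC(C)=O` and `C=C(F)C=O`, also form a complex, the minimum at the reactant end of the path, and that minimum is a starting point of its own. The same saddle point carries a barrier of 18.3 kcal/mol at ωB97M-V/def2-TZVP//B3LYP-D3(BJ)/def2-SVP in the gas phase, in electronic energy, above the complex of the two partners.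

How far apart do the two starting points lie at the level that made the geometries? Counted from the complex of the two partners the barrier in electronic energy at B3LYP-D3(BJ)/def2-SVP in the gas phase is 3.6 kcal/mol higher than counted from the separated molecules. Keep basis-set superposition in mind: with a double-zeta basis, partners that sit close use each other's basis functions, so the complex and the saddle point both come out a few kcal/mol too low relative to the separated molecules.

What becomes of the barrier when the structures stay as they are and only the level of theory changes? Keeping the structures of the saddle point and of the minima on both sides as B3LYP-D3(BJ)/def2-SVP gave them, the barrier in electronic energy above the separated molecules in the gas phase is 10.4 kcal/mol at B3LYP-D3(BJ)/def2-SVP, 12.7 kcal/mol at M06-2X/6-31G(d), 11.2 kcal/mol at PBE0-D3(BJ)/def2-TZVP, 16.5 kcal/mol at ωB97X-D/6-311+G(d,p) and 16.9 kcal/mol at ωB97M-V/def2-TZVP.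

How does each level stand against the one that made the geometries? For the first of three shifts, with B3LYP-D3(BJ)/def2-SVP as the reference, M06-2X/6-31G(d)//B3LYP-D3(BJ)/def2-SVP gives a barrier, counted from the separated molecules, that is 2.3 kcal/mol higher, in electronic energy in the gas phase. Next, with B3LYP-D3(BJ)/def2-SVP as the reference, PBE0-D3(BJ)/def2-TZVP//B3LYP-D3(BJ)/def2-SVP moves the barrier, counted from the separated molecules, by no more than 0.8 kcal/mol, in electronic energy in the gas phase: the two values count as about the same. Then, with B3LYP-D3(BJ)/def2-SVP as the reference, ωB97X-D/6-311+G(d,p)//B3LYP-D3(BJ)/def2-SVP gives a barrier, counted from the separated molecules, that is 6.1 kcal/mol higher, in electronic energy in the gas phase.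

Where does the step lead, once the ring of `CC(=O)O[C@H]1C=CC[C@](F)(C=O)C1` has closed? The path ends with a reaction energy of -40.8 kcal/mol at B3LYP-D3(BJ)/def2-SVP in the gas phase, in electronic energy, between the minima at the two ends of the path. The step shows a reaction energy of -46.9 kcal/mol at ωB97M-V/def2-TZVP//B3LYP-D3(BJ)/def2-SVP in the gas phase, in electronic energy, between the minima at the two ends of the path.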